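What sits on and next to the reacting atoms, straight from the drawing: `Cl[C:2]#[N+:1][O-:5].C[C:7](C)=[N:9]CC#N>>C[C:7]1(C)[O:5][N:1]=[C:2](Cl)[N:9]1CC#N`. The step drawn here, read from left to right, is a 1,3-dipolar cycloaddition of a nitrile oxide to an imine.

The nitrile oxide is a chain of three atoms, C2, N1 and O5, with a chlorine on C2 as its one substituent. C2 is triple-bonded to N1, N1 carries the formal plus charge, and O5 carries the formal minus charge and has N1 as its only neighbour. The chain therefore ends in a carbon on one side and an oxygen on the other.

The imine is an open-chain molecule with its double bond between C7 and N9. C7 bears two methyl groups and no hydrogen. N9 bears a methylene group, and that methylene carries a cyano group. Both molecules are neutral overall. The methyl groups, the cyanomethyl arm and the chlorine stay where they are drawn, and none of their bonds changes.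

The ends pair up like this: C2 meets N9, and O5 meets C7. Two bonds form, C2-N9 and O5-C7. C2-N1 drops to a double bond, and N9-C7 drops to a single bond. The formal charges on N1 and O5 are absent from the product.

New in the product is a five-membered ring holding O5, N1, C2, N9 and C7. C2 now bears the chlorine, a double bond to N1 and a single bond to N9. C7 is a saturated ring carbon, bound to O5 and N9 and still holding its two methyl groups.

On geometries from B3LYP-D3(BJ)/def2-SVP throughout: electronic energies in the gas phase, with barriers from the separated molecules. This step's barrier reads 10.5 kcal/mol at M06-2X/def2-TZVP and 7.8 kcal/mol at ωB97M-V/def2-TZVP, a move by -2.7 kcal/mol. Over 66 steps of the class, computed alike, that change has a median of -2.7 kcal/mol; its middle eight tenths run from -3.3 kcal/mol to -1.7 kcal/mol: this step lies inside that span. What to allow for on a next step of this class computed alike: 1.0 kcal/mol around the barrier at M06-2X/def2-TZVP with the class's median added, as in eight of ten or more of these steps. For this step too the sum came within the allowance: 7.8 kcal/mol, 0.0 kcal/mol from its barrier at ωB97M-V/def2-TZVP; with nothing added the two barriers lie 2.7 kcal/mol apart; this step is itself among the 66 steps counted.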